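On seeing the two structures, the forecaster thought of a group transfer around a ring of reacting atoms, with the ketene giving up a hydrogen and the carbon-nitrogen double bond taking it. The reactants are `[H]/[N:6]=[CH:3]\O` and `[CH2:4]=[C:9]=[O:5]`, and the product is the single molecule `O[CH:3]([O:5][C:9]#[CH:4])[NH2:6]`. Read off the drawings, N6-H4 forms, C3-O5 forms and C4-H4 breaks. In the product C4 and C9 share a triple bond, and C3 carries a hydroxyl group, an amino group and the new oxygen.

The forecaster reasoned that the hydroxyl group feeds its lone pair toward C3, so that this carbon would be a poor target for an incoming oxygen. It thought that the ketene oxygen would be a weak nucleophile, since its lone pairs were pictured as drawn into the cumulated system. The forecaster judged the hydrogen on C4 to be only weakly acidic, and it thought that the nitrogen would be a middling base. In the forecaster's view the costly part would be the trade itself: cumulated double bonds given up for an alkyne on oxygen. From that cost the forecaster inferred a product much above the reactants in energy, and it expected a transition state that looks like the product. With weak partners on both sides and lost conjugation, the forecaster expected a high barrier. It expected the new carbon-oxygen bond to be fairly short at the saddle point, and it expected the carbon-hydrogen bond to be considerably stretched.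

The RGD1 data set reports no path followed from this saddle point at a DFT level; it assigned the saddle point to this reaction with a trained classifier. The saddle point and the energies are the set's: electronic energies at B3LYP-D3/TZVP in the gas phase, each side as the set optimised it, each molecule on its own. Ours, at B3LYP-D3(BJ)/def2-SVP on the set's geometries, are the bond orders (Wiberg, IAO basis) and the IAO charges.

The reacting atoms form a ring of six atoms at the saddle point. The new carbon-oxygen contact is the place to look in the optimised structure, which has C3-O5 at 2.25 Å at the transition state. The forecast of 1.80 Å for C3-O5 was 0.45 Å too short. In bond orders, C3-O5 has made 23% of its change in bond order.

Next comes the hydrogen and the carbon it is drawn on in the ketene. The geometry shows C4-H4 at 1.96 Å. On that distance, the forecast of 1.40 Å for C4-H4 was 0.56 Å too short. On the nitrogen side the same hydrogen sits with N6-H4 at 1.07 Å. The shares of change for these two bonds: C4-H4 has made 89% of its change in bond order, and N6-H4 has made 82% of its change in bond order. Set against the carbon-oxygen bond, at the transition state, C3-O5 is less advanced than C4-H4, and N6-H4 is further along than C3-O5 at the transition state.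

For the three bonds as a group, on average the three forming and breaking bonds stand at 65% of their change in bond order at the transition state. As to the look of the saddle point, the blind forecast that the transition state would be late holds: this is a late transition state.

Now the energies. Between reactants and product the calculation finds a reaction energy of 25.1 kcal/mol. The way back from the product has an 8.6 kcal/mol reverse barrier above the product. The forward climb comes out as a 33.7 kcal/mol barrier above the separate reactants. The blind forecast of 45.0 kcal/mol for the barrier was 11.3 kcal/mol too high.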